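Bonds to make in `[CH:1]#[N+:5][NH-:4].c1cncc([C:6]#[CH:8])c1>>c1cncc(-[c:6]2[cH:1][n:5][nH:4][cH:8]2)c1`: C1-C6 and N4-C8 are the two that form, and no bond is drawn as breaking. As drawn, from left to right, this step is a 1,3-dipolar cycloaddition of a nitrile imine to an alkyne. The nitrile imine `[CH:1]#[N+:5][NH-:4]` is a three-atom chain: C1 carries one hydrogen and a triple bond to N5, N5 has the formal plus charge, and N4, singly bonded to N5, carries one hydrogen and the formal minus charge. The other molecule, `[CH:8]#[C:6]c1cccnc1`, is a pyridine with an ethynyl group on the ring carbon meta to the ring nitrogen. Its alkyne carbons are C6, attached to the pyridine ring, and C8, the terminal one with a hydrogen on it. Note the pairing: the carbon end of the nitrile imine meets the ring-bearing alkyne carbon, and the nitrogen end meets the terminal one. The product `c1cncc(-[c:6]2[cH:1][n:5][nH:4][cH:8]2)c1` is a pyrazole, a five-membered ring of C6, C1, N5, N4 and C8, with no formal charges left. C1-N5 and C6-C8, triple bonds in the reactants, are drawn there as ring bonds. The structures are the gas-phase ones throughout, and a solvent model is laid on them in single-point calculations; barriers are heights above the separated molecules; all barriers rest on electronic energies from B3LYP-D3(BJ)/def2-SVP. This step's barrier stands at 6.8 kcal/mol in the gas phase and at 9.0 kcal/mol in a conductor-like polarizable continuum model of acetonitrile: the change of medium shifts the barrier by +2.2 kcal/mol. Across the 341 steps counted in this class, the shift of the barrier has +2.1 kcal/mol as its median and +1.3 kcal/mol to +3.1 kcal/mol as the span of eight in ten; this step is one of the counted; it lies within that span. When a further step of the class is taken up, its barrier in the gas phase plus 2.1 kcal/mol stands for the one in the conductor-like model of acetonitrile, in most cases within 1.0 kcal/mol (so far does the span reach from its median); what the margin covers is the shift's spread among the counted steps, not a model's error. Worked through for this step, 6.8 kcal/mol plus 2.1 kcal/mol equals 8.9 kcal/mol; the barrier computed in the conductor-like model of acetonitrile is 9.0 kcal/mol, and that leaves 0.1 kcal/mol, inside the margin; without the 2.1 kcal/mol of the rule the gap is 2.2 kcal/mol.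

How often such an estimate holds was counted on some computed cases of the class; for further cases it may hold less often.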